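The reactant end of the path holds two separate molecules: the azide `Clc1cccc([N:6]=[N+:7]=[N-:8])c1` and the alkene `N#CC[CH:4]=[CH2:5]`. In the azide, a chain of three nitrogen atoms is attached to a chlorinated benzene ring through N6; the central N7 bears the plus sign of the drawing and the terminal N8 the minus sign. In the alkene, C4 and C5 share the double bond: C5 is a methylene end, and C4 carries the cyanomethyl group. The whole change is drawn as `Clc1cccc([N:6]=[N+:7]=[N-:8])c1.N#CC[CH:4]=[CH2:5]>>N#CC[C@@H:4]1[N:8]=[N:7][N:6](c2cccc(Cl)c2)[CH2:5]1`. The step drawn here, read from left to right, is a 1,3-dipolar cycloaddition of an azide to an alkene.

Reading the two sides of the drawing against each other, two bonds form. N6-C5 joins the nitrogen that carries the aryl ring to the methylene end of the alkene, and N8-C4 joins the terminal nitrogen to the alkene carbon that carries the cyanomethyl group. C4-C5 drops to a single bond, and N6-N7 drops to a single bond as well. N7 remains bonded to both N6 and N8. The product is thus a five-membered ring of N6, N7, N8, C4 and C5, with the aryl ring on N6 and the cyanomethyl group on C4, and C4 is drawn as a stereocentre with one configuration.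

The path has a single stage. What follows is electronic energy at B3LYP-D3(BJ)/def2-SVP in the gas phase, with each barrier counted from the complex of the two partners, wherever nothing else is named. The bond orders are of Wiberg's kind, in the IAO basis.

The atoms to look at are N6 and C5 on one side and N8 and C4 on the other. 3% into the stretch of the path in which the bonds change, the electronic energy at B3LYP-D3(BJ)/def2-SVP in the gas phase stands at 9.3 kcal/mol above the complex of the two partners; N6-C5 is 2.51 Å long (bond order 0.06), N8-C4 is 2.61 Å long (0.05).

Where does the transition state lie along the stretch that joins N6 to C5 and N8 to C4? The transition state lies at 45% of the stretch of the path in which the bonds change. What are the distances and bond orders of N6-C5 and N8-C4 at that point? 45% into the stretch of the path in which the bonds change, the electronic energy at B3LYP-D3(BJ)/def2-SVP in the gas phase stands at 19.3 kcal/mol above the complex of the two partners; N6-C5 is 2.13 Å long (bond order 0.34), N8-C4 is 2.13 Å long (0.37). How far have N6-C5 and N8-C4 come there as a pair, measured by bond order? The two forming bonds have made 36% of their change in bond order at the transition state, on average: by that measure (under 40% early, over 60% late) it is early; where it lies on the way, in per cent of the stretch, is another measure. How high is the barrier that leads to N6-C5 and N8-C4? The calculation finds a barrier of 19.3 kcal/mol in electronic energy above the complex of the two partners at B3LYP-D3(BJ)/def2-SVP in the gas phase. Beside it stands a barrier of 23.2 kcal/mol in electronic energy above the complex of the two partners at ωB97M-V/def2-TZVP//B3LYP-D3(BJ)/def2-SVP in the gas phase.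

On the descent from the transition state, the bonds to read are again N6-C5 and N8-C4. 74% into the stretch of the path in which the bonds change, the electronic energy at B3LYP-D3(BJ)/def2-SVP in the gas phase stands at 8.5 kcal/mol above the complex of the two partners; N6-C5 is 1.84 Å long (bond order 0.70), N8-C4 is 1.81 Å long (0.74). From the point at 74% of that stretch the energy has 30.3 kcal/mol yet to fall to the minimum at the product end of the path. The step as a whole has a reaction energy of -21.8 kcal/mol in electronic energy between the minima at the two ends of the path at B3LYP-D3(BJ)/def2-SVP in the gas phase.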